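`C=[C:9]([C:7](N)=O)/[C:6](O)=[CH:4]\[NH2:3]>>N[CH:7]=O.[H]/[N:3]=[CH:4]/[C:6](O)=[C:9]=C`

Of the atoms in the primary amide group, does the carbonyl carbon show the biggest change of charge toward the negative side on the way to the transition state?

The starting material `C=[C:9]([C:7](N)=O)/[C:6](O)=[CH:4]\[NH2:3]` is a diene with a primary amide on one inner carbon, a hydroxyl group on the other, and an amino group at the chain end. It splits into formamide, `N[CH:7]=O`, and an allene bearing an imine, `[H]/[N:3]=[CH:4]/[C:6](O)=[C:9]=C`. C7-H3 forms, while N3-H3 and C7-C9 break, through a ring of six reacting atoms. In the calculation, at the product end of the path the product molecules lie side by side in one complex.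

Reactant end of the path, transition state, product end: in that order, the named atoms' IAO charges, at B3LYP-D3(BJ)/def2-SVP, in e: H3 0.26, 0.18, 0.08; N3 -0.47, -0.40, -0.41; C4 -0.07, -0.03, 0.06; C6 0.09, 0.13, 0.14; C9 -0.08, -0.05, -0.04; C7 0.42, 0.27, 0.32.

C7 is the carbonyl carbon of the amide, joined to oxygen, to the amide nitrogen and to the diene carbon C9. The computed charges show that on the way to the transition state C7 has become more negative by 0.15 e: the largest such shift among the named atoms.

Once more in the order reactant end of the path, transition state, product end, the bonds that change have these Wiberg orders (IAO basis, at B3LYP-D3(BJ)/def2-SVP): C7-H3 0.00, 0.42, 0.89; N3-H3 0.89, 0.46, 0.00; C7-C9 0.97, 0.25, 0.00; N3-C4 1.18, 1.49, 1.91; C6-C4 1.63, 1.29, 1.04; C6-C9 1.07, 1.42, 1.74.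

C7-C9 is the link that holds the amide group on the carbon chain, and C7-H3 is the new bond from the carbonyl carbon to the hydrogen that comes from the amino group. By the computed orders, at the transition state C7-C9, which breaks, has gone through 74% of its change in bond order, the most among the bonds that form or break, and C7-H3, which forms, through 47%, the least.

The Wiberg orders of an atom's own changing bonds, summed at the reactant end of the path, then at the transition state, then at the product end: C7 (C7-H3 and C7-C9): 0.97, 0.67, 0.89, with its lowest value at the transition state.

For this step, in which the amide group leaves the chain as formamide, the calculation gives a barrier of 74.2 kcal/mol in electronic energy above the minimum at the reactant end of the path at ωB97M-V/def2-TZVP//B3LYP-D3(BJ)/def2-SVP in the gas phase.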